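Exam question: for the step `c1ccc([C:6]#[N+:8][S-:1])cc1.C[C:5]#[C:7]c1cccnc1>>C[c:5]1[c:6](-c2ccccc2)[n:8][s:1][c:7]1-c1cccnc1`, how high is the barrier at the level that found the geometry, and what do other levels give for the same saddle point?

Two bonds have to be made, C6-C5 and S1-C7, and no bond has to be broken outright. C6-N8 and C5-C7 are triple bonds in the drawn reactants and ring bonds in the drawn product. C6 carries the phenyl ring and is bonded to N8, which carries S1. C5 carries the methyl group, and C7 carries the pyridine ring. The drawn product holds a five-membered ring of three carbons, one nitrogen and one sulfur. The step drawn here, read from left to right, is a 1,3-dipolar cycloaddition of a nitrile sulfide to an alkyne.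

The saddle point and the minima on both sides were optimised at B3LYP-D3(BJ)/def2-SVP, and every other level is a single point on those geometries. How high is the barrier there, what reaction energy goes with it, and what number does each single point give? What follows is electronic energy at B3LYP-D3(BJ)/def2-SVP in the gas phase wherever nothing else is named, with each barrier counted from the complex of the two partners. The step has to pass a barrier of 20.4 kcal/mol in electronic energy above the complex of the two partners at B3LYP-D3(BJ)/def2-SVP in the gas phase. The path as a whole carries a -64.1 kcal/mol reaction energy in electronic energy between the minima at the two ends of the path at B3LYP-D3(BJ)/def2-SVP in the gas phase.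

Now the single points, one functional after another. They open with a barrier of 19.6 kcal/mol in electronic energy above the complex of the two partners at B3LYP/6-31G(d)//B3LYP-D3(BJ)/def2-SVP in the gas phase. Beside that barrier stands a -64.5 kcal/mol reaction energy in electronic energy between the minima at the two ends of the path at B3LYP/6-31G(d)//B3LYP-D3(BJ)/def2-SVP in the gas phase. Going from B3LYP-D3(BJ)/def2-SVP to B3LYP/6-31G(d)//B3LYP-D3(BJ)/def2-SVP, in electronic energy in the gas phase, moves the barrier, counted from the complex of the two partners, by 0.8 kcal/mol, which counts as about the same.

The next level keeps the basis set of that one and has another functional. It brings a barrier of 23.3 kcal/mol in electronic energy above the complex of the two partners at M06-2X/6-31G(d)//B3LYP-D3(BJ)/def2-SVP in the gas phase. With it comes a -69.1 kcal/mol reaction energy in electronic energy between the minima at the two ends of the path at M06-2X/6-31G(d)//B3LYP-D3(BJ)/def2-SVP in the gas phase. Going from B3LYP-D3(BJ)/def2-SVP to M06-2X/6-31G(d)//B3LYP-D3(BJ)/def2-SVP, in electronic energy in the gas phase, raises the barrier, counted from the complex of the two partners, by 2.9 kcal/mol.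

The two remaining levels differ from the geometry's own in both functional and basis set. One of them brings a barrier of 24.9 kcal/mol in electronic energy above the complex of the two partners at ωB97X-D/6-311+G(d,p)//B3LYP-D3(BJ)/def2-SVP in the gas phase. With it comes a -68.4 kcal/mol reaction energy in electronic energy between the minima at the two ends of the path at ωB97X-D/6-311+G(d,p)//B3LYP-D3(BJ)/def2-SVP in the gas phase. Going from B3LYP-D3(BJ)/def2-SVP to ωB97X-D/6-311+G(d,p)//B3LYP-D3(BJ)/def2-SVP, in electronic energy in the gas phase, raises the barrier, counted from the complex of the two partners, by 4.5 kcal/mol.

The other brings a barrier of 22.5 kcal/mol in electronic energy above the complex of the two partners at ωB97M-V/def2-TZVP//B3LYP-D3(BJ)/def2-SVP in the gas phase. Alongside stands a -73.7 kcal/mol reaction energy in electronic energy between the minima at the two ends of the path at ωB97M-V/def2-TZVP//B3LYP-D3(BJ)/def2-SVP in the gas phase. Going from B3LYP-D3(BJ)/def2-SVP to ωB97M-V/def2-TZVP//B3LYP-D3(BJ)/def2-SVP, in electronic energy in the gas phase, raises the barrier, counted from the complex of the two partners, by 2.1 kcal/mol.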